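`[CH2:4]=[CH:6][CH:2]=[CH2:8].Fc1cc(F)cc(C[CH:7]=[O:9])c1`

Bonds to make: C4-C7 and C8-O9, in `[CH2:4]=[CH:6][CH:2]=[CH2:8].Fc1cc(F)cc(C[CH:7]=[O:9])c1>>Fc1cc(F)cc(C[C@H:7]2[CH2:4][CH:6]=[CH:2][CH2:8][O:9]2)c1`. The partners are the diene `[CH2:4]=[CH:6][CH:2]=[CH2:8]` and the aldehyde `[O:9]=[CH:7]Cc1cc(F)cc(F)c1`, whose carbonyl carbon is C7 and whose carbonyl oxygen is O9. Along the path C7-O9 drops to a single bond, C4-C6 and C2-C8 each drop to a single bond, and C6-C2 rises to a double bond. Drawn out, the product `Fc1cc(F)cc(C[C@H:7]2[CH2:4][CH:6]=[CH:2][CH2:8][O:9]2)c1` is a six-membered ring holding one oxygen and one double bond, C6-C2, with the side chain carrying the fluorinated ring on C7.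

Now the one change: the second member swaps a hydrogen on C8 for a trifluoromethyl group, giving the diene `[CH2:4]=[CH:6]/[CH:2]=[CH:8]/C(F)(F)F`, and the aldehyde stays as it was. C8 is the diene carbon where C8-O9 forms: the group sits directly on an atom that takes on a new bond. C4, the other diene terminus, keeps its two hydrogens and closes C4-C7.

Open questions. What happens to the barrier? Does the C8-O9 distance at the transition state move? What about C4-C7, at the other end of the diene? Where does the step end in each case?

For the energies: what follows is electronic energy at ωB97M-V/def2-TZVP on geometries from B3LYP-D3(BJ)/def2-SVP in the gas phase, with each barrier counted from the separated molecules, wherever nothing else is named. From the hydrogen member to the trifluoromethyl member the barrier in electronic energy above the separated molecules at ωB97M-V/def2-TZVP//B3LYP-D3(BJ)/def2-SVP in the gas phase goes up by 1.1 kcal/mol, from 23.6 kcal/mol to 24.7 kcal/mol.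

Now the transition states, one member beside the other. In each the reacting atoms form a ring of six atoms, endo. The bond orders are of Wiberg's kind, in the IAO basis, at B3LYP-D3(BJ)/def2-SVP. Start at C8, where the group sits: how do the two members compare on C8-O9 and on how far the new bonds have come? The two members are about the same in the C8-O9 distance, the mean share of their change in bond order that the two forming bonds have made and the synchronicity, all at the transition state. Next the other end, where C4 meets C7. What is that distance in each member? C4-C7 at the transition state of the hydrogen member, 2.03 Å, is longer than that bond at the transition state of the trifluoromethyl member, 1.99 Å. Where does each saddle point sit along the path? The transition state is central in both members. And the end of the step, with the ring closed? The reaction energy in electronic energy between the separate, relaxed molecules of the two sides at ωB97M-V/def2-TZVP//B3LYP-D3(BJ)/def2-SVP in the gas phase for the hydrogen member, -29.3 kcal/mol, and that for the trifluoromethyl member, -29.5 kcal/mol, are about the same. Last note, to set beside the barrier change from earlier: the barrier in electronic energy above the separated molecules at B3LYP-D3(BJ)/def2-SVP in the gas phase for the hydrogen member, 17.2 kcal/mol, and that for the trifluoromethyl member, 17.7 kcal/mol, are about the same.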